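In `COc1cccc(-c2ccc[c:2]([C:6](=O)[N:4]=[N+:9]=[N-:7])c2)c1>>COc1cccc(-c2ccc[c:2]([N:4]=[C:6]=O)c2)c1.[N:9]#[N:7]`, the bond to be made is C2-N4, and the two bonds to be broken are C2-C6 and N4-N9.

The step drawn here, read from left to right, is a Curtius rearrangement.

What is the starting molecule? `COc1cccc(-c2cccc(C(=O)N=[N+]=[N-])c2)c1` is a biaryl: two six-membered carbon rings joined by a single bond. One ring carries a methoxy group, and the other carries an acyl azide group. Each of these two groups stands meta to the bond between the rings.

Which atoms are the reacting ones? C2 is a ring carbon of the acyl azide's ring, and C6 is the carbonyl carbon bonded to it. C6 has a double bond to its oxygen and single bonds to C2 and N4. N4 is the inner nitrogen of the azide chain, bonded to C6 and N9. N9 is the central nitrogen and bears a formal positive charge. N7 is the terminal nitrogen and bears a formal negative charge; it is bonded to N9 alone.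

What happens at these atoms? C2 keeps its two ring neighbours and exchanges C6 for N4 as its partner outside the ring. N4 loses N9 and gains C2. C6 keeps its oxygen.

What is new at the end? C6-N4 rises to a double bond, so C2 now bears an isocyanate group in `COc1cccc(-c2ccc[c:2]([N:4]=[C:6]=O)c2)c1`, with C6 as its central atom between N4 and the oxygen. N9-N7 rises to a triple bond, and these two atoms stand apart as the dinitrogen molecule `N#N`. No bond of the methoxy-bearing ring changes, and the bond between the rings stays as drawn.

Both barriers count from the reactant at its lowest located minimum, at B3LYP-D3(BJ)/def2-SVP, with geometries and harmonic frequencies of that level, as an ideal gas at 298.15 K and 1 atm; in this class one molecule passes through the saddle point.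

The Gibbs free energy of activation is the electronic barrier plus the changes in zero-point energy and thermal enthalpy, plus the entropy term, which is minus the temperature times the change in entropy.

This reaction's barrier: 41.1 kcal/mol in electronic energy, 36.4 kcal/mol in free energy; the correction is -4.7 kcal/mol.

One molecule keeps its translation and nearly all its rotation: the entropy term alone comes to -2.0 kcal/mol.

Over 220 counted reactions of the class: a median of -3.6 kcal/mol, -4.9 kcal/mol to -3.1 kcal/mol for four in five; here it lies inside that range.

What to try on a further reaction of the class: take off 3.6 kcal/mol, allow a margin of 1.3 kcal/mol; at least four cases in five stayed inside that.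

What the median correction gives here, 37.5 kcal/mol, misses the computed 36.4 kcal/mol by 1.1 kcal/mol: inside the margin.

How often such an estimate holds was counted on some computed cases of the class; for further cases it may hold less often.

This step's electronic barrier is better taken from ωB97M-V/def2-TZVP, which on the same geometries gives 32.0 kcal/mol.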